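At the reactant end of the path stands `[H]/[N:4]=[C:5](\N)[N:2]1[N:6]=[CH:7]1`. A three-membered ring holds N2, N6 and C7. N2 carries the carbon C5 outside the ring, and C5 bears an amino group and, through a double bond, the imine nitrogen N4 with its one hydrogen. N4 and C7 are unconnected in this drawing.

The product is `N[c:5]1[nH:4][cH:7][n:6][n:2]1`, a five-membered ring of C5, N4, C7, N6 and N2, with the amino group still on C5 and the hydrogen still on N4. Reading the two drawings side by side gives the list of changes. N4-C7 forms. C7-N2 breaks. C7 stays attached to N6 throughout, so C7 passes from N2 to N4, and the small ring opens as the five-membered ring closes. The reacting atoms N4, C5, N2 and C7 make up a ring of four atoms at the transition state.

Several things are open. Is there an intermediate on the way? Where on the path does the transition state lie? At which places are the two bonds to C7 half changed? How high is the barrier?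

The number of stages comes up at once, and the calculation gives that the path runs in one stage.

To follow the bonds a measure is needed: charges are IAO charges and bond orders are Wiberg bond orders in the IAO basis. The energies need a convention as well: what follows is electronic energy at B3LYP-D3(BJ)/def2-SVP in the gas phase wherever nothing else is named, with each barrier counted from the minimum at the reactant end of the path.

What do the two contacts of C7 look like on the climb? The distance from N4 to C7 and the bond holding C7 to N2 are the things to watch, and the calculation finds that 26% into the stretch of the path in which the bonds change, the electronic energy at B3LYP-D3(BJ)/def2-SVP in the gas phase stands at 20.1 kcal/mol above the minimum at the reactant end of the path; N4-C7 is 1.93 Å long (bond order 0.31), C7-N2 is 1.48 Å long (0.87).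

Where is the top of the path? According to the calculation, the transition state lies at 54% of the stretch of the path in which the bonds change. Judged by how far the bond changes have come, the transition state is central.

At which places do the two bonds pass their midpoints? For the new bond the calculation gives that N4-C7 is half changed at 50% of the stretch of the path in which the bonds change. For the old one it gives that C7-N2 is half changed at 57% of that stretch.

What is left of the three-membered ring on the far side of the top? The same two contacts of C7 are again the ones to inspect, now with the energy on the product side of the summit, and there the calculation finds that 76% into the stretch of the path in which the bonds change, the electronic energy at B3LYP-D3(BJ)/def2-SVP in the gas phase stands at 12.5 kcal/mol above the minimum at the reactant end of the path; N4-C7 is 1.59 Å long (bond order 0.88), C7-N2 is 1.95 Å long (0.17).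

How high is the summit itself? For the path just followed the calculation gives a barrier of 32.4 kcal/mol in electronic energy above the minimum at the reactant end of the path at B3LYP-D3(BJ)/def2-SVP in the gas phase. On the same geometries the second method gives a barrier of 32.0 kcal/mol in electronic energy above the minimum at the reactant end of the path at ωB97M-V/def2-TZVP//B3LYP-D3(BJ)/def2-SVP in the gas phase.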